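The forecaster could see the structures, the bonds that change, the level and the medium, but could see no number of the calculation. The step as drawn is `CC[C:3](=[O:5])/[CH:2]=[C:1](/C)[O:6][C:4](=O)c1ccccc1F>>CC/[C:3]([O:5][C:4](=O)c1ccccc1F)=[CH:2]/[C:1](C)=[O:6]`. The step drawn here, read from left to right, is a 1,5-shift of an acyl group between the two oxygens of an enol ester of a 1,3-dicarbonyl compound.

In the reactant, C4 is the carbonyl carbon of the ester and is bonded to O6. O6 sits on C1, which also bears a methyl group and is double-bonded to C2. C2 is joined to C3, the ketone carbon, which carries O5 and an ethyl group. In the product, C4 sits on O5. O5-C4 forms and O6-C4 breaks. C3-C2 rises to a double bond, C1-O6 rises to a double bond, O5-C3 drops to a single bond and C2-C1 drops to a single bond.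

The forecaster reasoned that reactant and product were the same kind of compound, differing only in the places of a methyl and an ethyl group. It concluded that the step would be close to thermoneutral. A transition state near the midpoint should then come with C4 bonded about equally to both oxygens. The forecaster expected long partial bonds to C4 at that point. O5-C4 was expected to be marginally longer than O6-C4. The forecaster argued that the oxygen on the ethyl-bearing carbon should be a slightly poorer nucleophile. The forecaster judged that the bond reorganisation would require considerable distortion. The forecaster concluded that a shift of this type would be thermally accessible but not facile.

The geometry comes first. The breaking bond begins with an O6-C4 distance of 1.37 Å at the reactant end of the path. The optimised saddle point has an O6-C4 distance of 1.68 Å at the transition state. The forecast of 1.88 Å for O6-C4 is 0.20 Å longer than the calculated value. The forming bond ends with an O5-C4 distance of 1.38 Å at the product end of the path. At the saddle point, the calculation has an O5-C4 distance of 1.68 Å at the transition state. The forecast of 1.93 Å for O5-C4 is 0.25 Å longer than the calculated value. O5-C4 at the transition state, 1.68 Å, and O6-C4, 1.68 Å, are about the same.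

Bonding at this point can be read in a second way. By bond order is meant the Wiberg bond order in the IAO basis, by charge the IAO charge. The two partial bonds to C4 show a bond order of 0.52 for O5-C4 at the transition state and a bond order of 0.53 for O6-C4. The backbone carries a bond order of 1.36 for C3-C2 and a bond order of 1.36 for C2-C1. The two carbon-oxygen bonds of the backbone carry a bond order of 1.39 for C1-O6 and a bond order of 1.38 for O5-C3. Measured against the two ends of the path, O5-C4 stands at 52% of its change in bond order, and O6-C4 stands at 48% of its change in bond order. The two forming and breaking bonds have made 50% of their change in bond order on average. The next question is where the saddle point lies along the path. The blind forecast that the transition state would be central holds: this is a central transition state. The path runs in one stage, and along the path O5-C4 and O6-C4 change together.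

The charges come next. The two oxygens start with -0.43 e on O5 at the reactant end of the path and -0.31 e on O6. The saddle point has -0.36 e on O5 at the transition state and -0.36 e on O6. For C4 the calculation has 0.53 e on C4 at the reactant end of the path and 0.54 e on C4 at the transition state.

Energy enters last. Energies are given in free energy (low modes after Grimme, 1 atm) at B3LYP-D3(BJ)/def2-SVP in the gas phase, unless something else is named, and a barrier is counted from the reactant at its lowest located minimum. The calculation assigns the step a reaction energy of 0.4 kcal/mol in free energy (low modes after Grimme, 1 atm) between the separate, relaxed molecules of the two sides at B3LYP-D3(BJ)/def2-SVP in the gas phase. The climb to the saddle point comes out as a 12.8 kcal/mol barrier in free energy (low modes after Grimme, 1 atm) above the reactant at its lowest located minimum at B3LYP-D3(BJ)/def2-SVP in the gas phase. The blind forecast of 26.0 kcal/mol for the barrier in free energy (low modes after Grimme, 1 atm) above the reactant at its lowest located minimum at B3LYP-D3(BJ)/def2-SVP in the gas phase lies 13.2 kcal/mol over the calculated value.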